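Take the two molecules as drawn, and look at what sits on and next to the atoms that react: `O=c1o[cH:7][cH:6][cH:3][cH:9]1.COC(=O)[C:8]#[C:5]C(F)(F)F>>COC(=O)[C:8]1=[C:5](C(F)(F)F)[C@H:7]2OC(=O)[C@@H:9]1[CH:3]=[CH:6]2`. As drawn, from left to right, this step is a Diels-Alder reaction of a 2-pyrone with an alkyne.

The pyrone is a six-membered ring with one ring oxygen, and the other ring atoms are carbons. Which of its atoms react? The two ends of its four-carbon run, C7 and C9. What does C7 carry? A hydrogen, and its neighbour in the ring is the ring oxygen. And C9? A hydrogen as well, and its neighbour is the ring's carbonyl carbon. Between them, C6 and C3 each carry one hydrogen. Now the alkyne: C8 bears a methyl ester group, C5 bears a trifluoromethyl group, and a triple bond joins the two.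

Which ends meet? As drawn, the carbon next to the carbonyl takes the carbon with the ester group, and the carbon next to the ring oxygen takes the carbon with the trifluoromethyl group. Two bonds form, C9-C8 and C7-C5. Read the pyrone ring with alternating bonds, and you see C6-C7 and C9-C3 each drop to a single bond, while C3-C6 rises to a double bond. C8-C5 drops from a triple to a double bond. Nothing breaks.

What is new in the product? A six-membered carbon ring runs through C9, C8, C5, C7, C6 and C3, and the oxygen and carbonyl unit spans it as a bridge from C7 to C9, each of which now bears one hydrogen.

On geometries from B3LYP-D3(BJ)/def2-SVP throughout: electronic energies in the gas phase, with barriers from the separated molecules. From M06-2X/def2-TZVP to ωB97M-V/def2-TZVP this step's barrier goes from 16.5 kcal/mol to 15.8 kcal/mol: by -0.7 kcal/mol. The class's own record, 77 steps computed alike: a median move of -0.6 kcal/mol, eight of ten from -0.9 kcal/mol to +0.1 kcal/mol: this step lies inside that span. A next step of this class computed alike: its barrier at M06-2X/def2-TZVP plus the class's median, give or take 0.7 kcal/mol, is what to expect at ωB97M-V/def2-TZVP: it held in eight of ten or more of these steps. This step's own sum, 15.9 kcal/mol, misses its barrier at ωB97M-V/def2-TZVP by 0.1 kcal/mol: within the allowance; taken as it is, the barrier at M06-2X/def2-TZVP misses that at ωB97M-V/def2-TZVP by 0.7 kcal/mol; this step is itself among the 77 steps counted.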